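`FC(F)(F)[C:2]#[N+:4][O-:9].CCO[C:7]#[CH:3]`

The ring to watch has five atoms: C2, N4 and O9 from one partner, C7 and C3 from the other. Here is the reaction as drawn: `FC(F)(F)[C:2]#[N+:4][O-:9].CCO[C:7]#[CH:3]>>CCO[c:7]1[c:2](C(F)(F)F)[n:4][o:9][cH:3]1`. The step drawn here, read from left to right, is a 1,3-dipolar cycloaddition of a nitrile oxide to an alkyne.

What I want from a drawing like this is plain: which atoms end up joined to which. Read the left side atom by atom. In `[O-:9][N+:4]#[C:2]C(F)(F)F` the trifluoromethyl group stands on C2, C2 is triple-bonded to N4, and N4 carries O9, with a formal plus charge on N4 and a formal minus charge on O9. In `[CH:3]#[C:7]OCC` the ethoxy group stands on C7, and C7 is triple-bonded to C3, the carbon that carries the hydrogen. Nothing leaves: every atom on the left is found again on the right.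

Two bonds form, C2-C7 and O9-C3. On the right, O9 is bonded to N4 and to C3, and C2 is bonded to N4 and to C7, which closes the ring. C2-N4 and C7-C3, triple bonds on the left, both stand in that ring on the right. The ethoxy group and the trifluoromethyl group end up on neighbouring ring carbons, and the hydrogen stays on C3, the ring carbon next to O9.

That much comes from the drawing; what the change costs and where its top lies has to come from the calculation. Some terms for what comes next. Here the level is B3LYP-D3(BJ)/def2-SVP in the gas phase, energies are told in electronic energy and a barrier is measured from the complex of the two partners, save where something else is named. The bond orders are of Wiberg's kind, in the IAO basis and the charges are IAO charges.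

The atoms to look at are C2 and C7, then O9 and C3. At 1% of the stretch of the path in which the bonds change, the electronic energy at B3LYP-D3(BJ)/def2-SVP in the gas phase is 11.9 kcal/mol above the complex of the two partners, with C2-C7 at 2.45 Å (bond order 0.07), O9-C3 at 2.64 Å (0.05).

How high is the top of the climb? The calculation puts it at a barrier of 16.1 kcal/mol in electronic energy above the complex of the two partners at B3LYP-D3(BJ)/def2-SVP in the gas phase. Beside that stands a barrier of 18.2 kcal/mol in electronic energy above the complex of the two partners at ωB97M-V/def2-TZVP//B3LYP-D3(BJ)/def2-SVP in the gas phase.

Where on the path does that top lie? The transition state is reached at 21% of the stretch of the path in which the bonds change.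

Is this transition state early or late? Early or late is judged here by the bond orders: on average the two forming bonds have come 20% of their way at the transition state (early under 40%, late over 60%), which makes it early; the place on the way, in per cent of the stretch, is a second measure. Along the path the bonds change in one stage.

Now look at C2-C7 and O9-C3 once more. At 97% of the stretch of the path in which the bonds change, the electronic energy at B3LYP-D3(BJ)/def2-SVP in the gas phase is 68.6 kcal/mol below the complex of the two partners, with C2-C7 at 1.47 Å (bond order 1.12), O9-C3 at 1.50 Å (1.02). The path goes on beyond the point at 97% of that stretch: the energy there is still 13.4 kcal/mol above the minimum at the product end of the path. The step has a reaction energy that comes to -82.0 kcal/mol in electronic energy between the minima at the two ends of the path at B3LYP-D3(BJ)/def2-SVP in the gas phase.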